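What sits on the reacting atoms in `COC(=O)[c:3]1[cH:1][cH:9]oc(=O)[cH:7]1.C[C:8]#[CH:2]>>COC(=O)[C:3]1=[CH:1][C@@H:9]2OC(=O)[C@H:7]1[C:8](C)=[CH:2]2`? The ring of the first reactant has six atoms, one of them oxygen. C7 stands between the lactone carbonyl carbon and C3, and C3 bears the ester group. C9 is bonded to the ring oxygen, and C1 lies between C9 and C3. On the alkyne, C8 carries the methyl group and C2 a hydrogen.

The step drawn here, read from left to right, is a Diels-Alder reaction of a 2-pyrone with an alkyne.

Which bonds change? C7-C8 and C9-C2 form. C3-C1 rises to a double bond, C7-C3 and C1-C9 drop to single bonds, and C8-C2 ends as a double bond.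

What would one expect from these structures? The forecaster reasoned that the lactone carbonyl and the ester group would pull electron density out of the ring. The forecaster judged the orbital match with propyne to be modest. The forecaster expected the loss of ring stabilisation to push the barrier up. For the overall change, the forecaster reasoned that swapping two pi bonds for two sigma bonds would be strongly favourable. It expected the loss of ring delocalisation and the bridged product to offset some of that gain.

How high is the barrier? The level is ωB97M-V/def2-TZVP//B3LYP-D3(BJ)/def2-SVP in the gas phase and the energies are given in electronic energy, unless something else is named; a barrier is counted from the separated molecules. The calculation arrives at a 21.8 kcal/mol barrier in electronic energy above the separated molecules at ωB97M-V/def2-TZVP//B3LYP-D3(BJ)/def2-SVP in the gas phase. The blind forecast of 27.0 kcal/mol for the barrier in electronic energy above the separated molecules at ωB97M-V/def2-TZVP//B3LYP-D3(BJ)/def2-SVP in the gas phase was 5.2 kcal/mol too high.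

What does the same saddle point come to in other kinds of energy? With zero-point energy, the step has a 22.9 kcal/mol barrier in electronic energy with zero-point energy above the separated molecules at ωB97M-V/def2-TZVP//B3LYP-D3(BJ)/def2-SVP in the gas phase. Enthalpy brings a 22.2 kcal/mol barrier in enthalpy above the separated molecules at ωB97M-V/def2-TZVP//B3LYP-D3(BJ)/def2-SVP in the gas phase. Free energy brings a 34.7 kcal/mol barrier in free energy (harmonic, 1 atm) above the separated molecules at ωB97M-V/def2-TZVP//B3LYP-D3(BJ)/def2-SVP in the gas phase. Changing the standard state gives a 32.8 kcal/mol barrier in free energy (harmonic, 1 M) above the separated molecules at ωB97M-V/def2-TZVP//B3LYP-D3(BJ)/def2-SVP in the gas phase.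

The treatment of low modes after Grimme gives each vibration an entropy between that of a harmonic oscillator and that of a free rotor, closer to the rotor the softer the vibration, while zero-point energy and enthalpy stay harmonic. Treated this way, the saddle point has a 35.1 kcal/mol barrier in free energy (low modes after Grimme, 1 atm) above the separated molecules at ωB97M-V/def2-TZVP//B3LYP-D3(BJ)/def2-SVP in the gas phase.

What happens when the geometries stay and the level of theory changes? Across the levels, the barrier in electronic energy above the separated molecules in the gas phase, always with the saddle point and the minima on both sides as optimised at B3LYP-D3(BJ)/def2-SVP, comes to 17.7 kcal/mol at B3LYP-D3(BJ)/def2-SVP, 25.3 kcal/mol at B3LYP/6-31G(d), 19.1 kcal/mol at M06-2X/6-31G(d), 21.3 kcal/mol at ωB97X-D/def2-SVP and 21.8 kcal/mol at ωB97M-V/def2-TZVP. Set against B3LYP-D3(BJ)/def2-SVP, B3LYP/6-31G(d)//B3LYP-D3(BJ)/def2-SVP raises the barrier, counted from the separated molecules, by 7.6 kcal/mol, both in electronic energy in the gas phase.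

What does a continuum around the molecules do? Going from the gas phase to the SMD (solvation model based on density) continuum model of acetonitrile at B3LYP-D3(BJ)/def2-SVP, in electronic energy, moves the barrier, counted from the separated molecules, by 0.5 kcal/mol, which counts as about the same, and going from the gas phase to the SMD (solvation model based on density) continuum model of toluene at B3LYP-D3(BJ)/def2-SVP, in electronic energy, moves the barrier, counted from the separated molecules, by 0.5 kcal/mol, which counts as about the same.

Where does the step lead? The step has a reaction energy in electronic energy between the minima at the two ends of the path at ωB97M-V/def2-TZVP//B3LYP-D3(BJ)/def2-SVP in the gas phase that comes to -35.3 kcal/mol. The two sides show a reaction energy in electronic energy between the separate, relaxed molecules of the two sides at ωB97M-V/def2-TZVP//B3LYP-D3(BJ)/def2-SVP in the gas phase that comes to -40.6 kcal/mol. The blind forecast of -28.0 kcal/mol for the reaction energy in electronic energy between the separate, relaxed molecules of the two sides at ωB97M-V/def2-TZVP//B3LYP-D3(BJ)/def2-SVP in the gas phase was 12.6 kcal/mol too high.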